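`CC(C)(C1CCCC1)[CH:1]=[O+:3][BH3-:5]`

H5-C1 forms. B5-H5 breaks. The step as drawn is `CC(C)(C1CCCC1)[CH:1]=[O+:3][BH3-:5]>>CC(C)(C1CCCC1)[CH2:1][O:3][BH2:5]`. The step drawn here, read from left to right, is a hydride shift from boron to carbon in the Lewis adduct of a borane and a carbonyl compound.

Read the left side of the arrow. B5 carries three hydrogens, H5 among them, and is joined to O3. O3 is joined to C1 by a double bond. The formal positive charge stands on O3 and the formal negative charge on B5. C1 carries one hydrogen and a quaternary carbon, and that carbon bears two methyl groups and a cyclopentyl ring of five carbons. None of the ring atoms carries a label, and the two methyl groups and the ring keep their bonds on both sides of the arrow.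

Now the right side. C1 holds two hydrogens, the former H5 being one of them. O3 stands between C1 and B5, B5 has two hydrogens left, and both formal charges are gone. C1-O3 drops to a single bond. B5 and C1 are both bonded to O3, so H5 moves between two atoms that share a neighbour.

The numbers for this passage come from the calculation. From here on, energies are given in electronic energy at B3LYP-D3(BJ)/def2-SVP in the gas phase, unless something else is named, and a barrier is counted from the minimum at the reactant end of the path. Likewise, by bond order is meant the Wiberg bond order in the IAO basis.

The bonds to look at on the path are H5-C1 and B5-H5. 1% into the stretch of the path in which the bonds change, the electronic energy at B3LYP-D3(BJ)/def2-SVP in the gas phase stands at 15.4 kcal/mol above the minimum at the reactant end of the path; H5-C1 is 2.13 Å long (bond order 0.05), B5-H5 is 1.24 Å long (0.89).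

Where, on the way of H5 from B5 to C1, does the transition state lie? The transition state lies at 4% of the stretch of the path in which the bonds change. Judged by how far the bond changes have come at the transition state, 7% on average (under 40% early, over 60% late), the transition state is early; the per cent of the stretch says where it lies on the way, which is another measure.

How high is the barrier that the passage of H5 has to clear? The step carries a 15.4 kcal/mol barrier in electronic energy above the minimum at the reactant end of the path at B3LYP-D3(BJ)/def2-SVP in the gas phase in the calculation. Right beside it stands a 13.9 kcal/mol barrier in electronic energy above the minimum at the reactant end of the path at ωB97M-V/def2-TZVP//B3LYP-D3(BJ)/def2-SVP in the gas phase.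

The path has a single stage.

Where do H5-C1 and B5-H5 stand beyond the transition state? 76% into the stretch of the path in which the bonds change, the electronic energy at B3LYP-D3(BJ)/def2-SVP in the gas phase stands at 10.0 kcal/mol below the minimum at the reactant end of the path; H5-C1 is 1.13 Å long (bond order 0.81), B5-H5 is 1.79 Å long (0.10).

At 76% of that stretch the path is not yet at its end: the energy there lies 25.5 kcal/mol above the minimum at the product end of the path. For the step the calculation gives a reaction energy of -35.5 kcal/mol in electronic energy between the minima at the two ends of the path at B3LYP-D3(BJ)/def2-SVP in the gas phase.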